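`CC(C)(C)/[CH:4]=[CH:3]/[CH2:7][SiH:9](C)C>>CC(C)(C)[C@H:4]([SiH:9](C)C)[CH:3]=[CH2:7]`

`CCC(=O)/[CH:4]=[CH:3]/[CH2:7][SiH:9](C)C>>CCC(=O)[C@@H:4]([CH:3]=[CH2:7])[SiH:9](C)C`

Each of the two reactions drawn here, read from left to right, is a 1,3-silyl shift of an allylsilane.

The single change between the two structures is the group on C4: the tert-butyl member has a tert-butyl group there, and the propanoyl member has a propanoyl group. The reactant of the propanoyl member is a ketone with its carbonyl carbon bonded to C4. The remainder of each reactant is the same. C4 is joined by a trans double bond to C3, C3 is bonded to the methylene carbon C7, and C7 carries a dimethylsilyl group through its silicon, Si9, which also bears one hydrogen. In both reactions the Si9-C4 bond forms and the Si9-C7 bond breaks. The C3-C4 bond drops to a single bond, and the C7-C3 bond rises to a double bond. The changed group stands directly on a reacting atom: C4 is the carbon that receives the silicon. Each product is a terminal alkene, with C7 as its methylene end. C4 is a stereocentre in each product, carrying one hydrogen, the dimethylsilyl group, the vinyl group and the group that differs between the members.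

Both kinds of energy are computed on one set of geometries, optimised at B3LYP-D3(BJ)/def2-SVP, with the harmonic frequencies from there; the level B3LYP-D3(BJ)/def2-SVP and the gas phase apply to every barrier here; gaps of 1.0 kcal/mol or less are left uncalled; either member's barrier starts from the reactant at its lowest located minimum; the free energies are for 298.15 K, each molecule taken as an ideal gas at 1 atm.

In electronic energy one finds a barrier of 52.1 kcal/mol for the tert-butyl member and of 43.0 kcal/mol for the propanoyl member: the propanoyl member has the lower barrier, by 9.1 kcal/mol.

In free energy the barrier is 52.7 kcal/mol for the tert-butyl member and 43.1 kcal/mol for the propanoyl member; between the two lies a gap of 9.6 kcal/mol, the propanoyl member being the lower.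

The barriers move by +0.6 kcal/mol for the tert-butyl member and by +0.1 kcal/mol for the propanoyl member between electronic energy and free energy; the gap, the propanoyl member's barrier less the tert-butyl member's, goes from -9.1 kcal/mol to -9.6 kcal/mol: a move of 0.5 kcal/mol.

Over 257 counted pairs, made of 198 reactions of this class, the sizes of the moves have these medians: 0.4 kcal/mol for a barrier, 0.3 kcal/mol for a gap; for eight of ten gaps the move is 0.6 kcal/mol or less; of the 166 pairs whose gap is called in electronic energy, the order in free energy is the same in 153, the reverse in none and too close to call in 13; this pair is one of those counted.

As for a further pair of this class, the gap in electronic energy carries over to free energy as it is, within 0.6 kcal/mol in eight cases of ten; a single barrier moves further, though by less than twice as much: 0.4 kcal/mol in the median against 0.3 kcal/mol; these numbers leave aside how near the harmonic treatment comes to the truth.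

This pair's gap moves by 0.5 kcal/mol, within the allowance of 0.6 kcal/mol; the pair's order holds: the propanoyl member has the lower barrier in electronic energy and in free energy.

How often such an estimate holds was counted on some computed cases of the class; for further cases it may hold less often.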